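`CC[C@:8]1(C)[C:1](=O)[CH:4]=[C:2]1C`

C8 carries two alkyl groups, an ethyl and a methyl, and sits in the ring between C1 and C2. Its neighbour C1 is the ketone carbon, which holds its oxygen and has no other substituent. C2 carries a methyl group of its own, C4 carries one hydrogen, and these two atoms share the ring's double bond. With its four different attachments (ethyl, methyl, C1 and C2), C8 is a stereocentre, and the drawing gives it a fixed configuration. That is the whole of the starting material, `CC[C@:8]1(C)[C:1](=O)[CH:4]=[C:2]1C`. Counted round, the ring has four carbon atoms, with the ketone oxygen outside it.

The step opens this ring. C1-C8 breaks, and that is the only bond lost; no new bond forms between atoms that were previously unconnected. In the same step, C2-C8 rises to a double bond, C1-C4 rises to a double bond, and C4-C2 drops to a single bond. No hydrogen or alkyl group moves from one carbon to another, and the oxygen stays on C1.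

The product is the open chain `CC/[C:8](C)=[C:2](/C)[CH:4]=[C:1]=O`. Read along the chain, C8 keeps its ethyl and methyl groups. C2 comes next and keeps its methyl group. C4 follows and keeps its hydrogen. C1 stands at the end, bound to C4 and to the oxygen. C8 and C1, neighbours in the ring, now sit at opposite ends of the stretch of four carbons that made up the ring.

This reaction's class has a card, which rests on 35 reactions of our own computing; each is, as drawn, an electrocyclic ring opening of a cyclobutenone to a vinylketene, and has a path that joins its two ends; all of them are computed here along the path that forms the new stereogenic double bond in the (Z) form, start from a cyclobutenone with a group at position 4, and have an alkyl group as their varied group. Energies are electronic energies at ωB97M-V/def2-TZVP//B3LYP-D3(BJ)/def2-SVP in the gas phase; a barrier counts from the minimum at the reactant end of the path. From 25.5 kcal/mol to 37.3 kcal/mol run the middle eight tenths of the card's barriers; the median of all is 31.8 kcal/mol. As an estimate for a member left out, the median of the others has a mean absolute error of 3.9 kcal/mol; for 34% of the members it lies within two kcal/mol. Made without this reaction, the estimate is 31.6 kcal/mol. Its calculated barrier is 32.2 kcal/mol. This barrier lies inside the span in which eight of ten of the card's barriers lie. At 0.6 kcal/mol too low, the estimate's miss is smaller than the card's mean error of 3.9 kcal/mol. At the saddle point, for C1-C8 the card's middle eight tenths run from 2.10 Å to 2.17 Å, the card's estimate is 2.12 Å, the calculated length 2.13 Å. By how far its bonds have changed, this is a central transition state.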